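Read from the left of `C[N:9]([SiH3:4])[C:1](c1ccc(Br)cc1)=[O:7]>>C/[N:9]=[C:1](\c1ccc(Br)cc1)[O:7][SiH3:4]`, N9 carries three substituents: a methyl group, the silyl group with Si4 at its centre, and the carbonyl carbon C1; C1 in turn bears O7 by a double bond and a para-bromophenyl ring. As drawn, from left to right, this step is a 1,3-shift of a silyl group from nitrogen to oxygen. The left-hand molecule is an amide of para-bromobenzoic acid whose nitrogen holds no hydrogen, and Si4 carries three hydrogens besides N9. In this amide, Si4 and O7 stand at the two ends of the chain Si4, N9, C1, O7, a chain of four atoms with no bond between its ends. Neither side carries a formal charge. The right-hand molecule is an imidate: O7 links C1 and Si4, and N9 is bonded to the methyl carbon and C1 alone. The new bond on the product side is Si4-O7, and the bond that is gone is Si4-N9. In the drawing, N9-C1 rises to a double bond and C1-O7 drops to a single bond. The energies are electronic, in the gas phase; one set of geometries, optimised at B3LYP-D3(BJ)/def2-SVP, serves both levels; by reaction energy is meant the difference between the reactant and the product, each at its lowest located minimum. This step's reaction energy is 1.9 kcal/mol at M06-2X/def2-TZVP and 3.1 kcal/mol at ωB97M-V/def2-TZVP; the shift is +1.2 kcal/mol. Within the class, over 198 counted steps, the same change of level shifts the reaction energy by +0.9 kcal/mol in the median, by +0.5 kcal/mol to +1.4 kcal/mol in eight of ten; this step is among those counted and lies inside that span. Given a further step of the class, add 0.9 kcal/mol to the value at M06-2X/def2-TZVP, and the result estimates that step's reaction energy at ωB97M-V/def2-TZVP; 0.5 kcal/mol is the margin, as far as that span reaches from the median; it is the shift's spread that the margin measures: how near either level comes to the true value is another matter. On this step: 1.9 kcal/mol plus 0.9 kcal/mol gives 2.8 kcal/mol; the calculation at ωB97M-V/def2-TZVP has 3.1 kcal/mol; the two values lie 0.3 kcal/mol apart, inside the margin.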